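The bonds to be made and broken can be read from `C/[C:9]([C:4]#N)=[C:6](\N)[N:3](C)C>>C[N:3](C)[C:4]#N.C[C:9]#[C:6]N`: N3-C4 forms, while C9-C4 and N3-C6 break. This step is classed by the bonds that change in it: a carbon-nitrogen bond forms, a carbon-carbon bond breaks, a carbon-nitrogen bond breaks and a carbon-carbon double bond becomes a triple bond; the other members are steps that start from one molecule, taken from a public data set and computed anew, that share this pattern. Of a structure only the changing bonds, and which of them have an atom in common, decide on membership; 10 non-hydrogen atoms is the largest member's size. The reactant is an open-chain molecule built around the carbon-carbon double bond C6-C9. C9 carries a methyl group and C4, the carbon of a cyano group. C6 carries an amino group and N3, the nitrogen of a dimethylamino group. As drawn, the methyl group on C9 and the amino group on C6 lie on one side of the double bond, with C4 and N3 on the other. The four atoms N3, C6, C9 and C4 make a chain in the reactant, and its two ends, N3 and C4, have no bond between them. At the saddle point these reacting atoms form a ring of four atoms. One molecule gives two. In the first product, dimethylcyanamide, the new bond N3-C4 joins the dimethylamino nitrogen to the cyano carbon. The second product is an alkyne with the new triple bond C6-C9, where C9 bears the methyl group and C6 the amino group. On geometries from B3LYP-D3(BJ)/def2-SVP throughout: electronic energies in the gas phase, with barriers from the minimum at the reactant end of the path. From B3LYP/def2-SVP to B3LYP-D3(BJ)/def2-SVP this step's barrier goes from 87.1 kcal/mol to 87.6 kcal/mol: by +0.5 kcal/mol. Eight of ten of the 56 steps of its class computed alike show a move between -1.1 kcal/mol and +0.5 kcal/mol, with a median of -0.1 kcal/mol: this step lies at the upper edge of that span. The class's median move is small, -0.1 kcal/mol, so it is the allowance that counts; for a next step of this class computed alike, add the class's median to its barrier at B3LYP/def2-SVP and allow 1.0 kcal/mol either way for the barrier at B3LYP-D3(BJ)/def2-SVP: eight of ten or more of the counted steps lay inside. With nothing added this step's barriers at B3LYP/def2-SVP and at B3LYP-D3(BJ)/def2-SVP lie 0.5 kcal/mol apart; once the median is added the distance is 0.6 kcal/mol (the sum: 87.0 kcal/mol): within the allowance; here the barrier at B3LYP/def2-SVP taken as it is lies nearer than the sum. This step is itself among the 56 steps counted.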